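`C[C:8]#[N+:6][S-:2].C[C:4](C)=[CH:1]CC#N>>C[C:8]1=[N:6][S:2][C@H:1](CC#N)[C:4]1(C)C`

`[CH:8]#[N+:6][S-:2].C[C:4](C)=[CH:1]CC#N>>C[C:4]1(C)[CH:8]=[N:6][S:2][C@@H:1]1CC#N`

As drawn, from left to right, either reaction is a 1,3-dipolar cycloaddition of a nitrile sulfide to an alkene.

The two structures differ at one place: the methyl member carries a methyl group on C8 of the nitrile sulfide, and the hydrogen member carries a hydrogen atom there. C8 is itself a reacting atom, and the changed group stands directly on it. In each member the nitrile sulfide is the chain C8, N6, S2, drawn with a triple bond between C8 and N6, a positive charge on N6 and a negative charge on S2. Its partner, the same molecule in both members, is an alkene with the double bond C4-C1. C4 bears two methyl groups; C1 bears a hydrogen atom and a cyanomethyl group. Two bonds form: C8-C4 and S2-C1. As drawn, no bond breaks. C4-C1 drops to a single bond, and C8-N6, triple in the reactant, is drawn double in the product. Each product is a neutral five-membered ring holding one nitrogen atom and one sulfur atom. Within that ring, S2 is bonded to N6 and C1, and C4 links C8 to C1. C4 now has four carbon neighbours.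

For either member a barrier is the height above the separated molecules; gaps of 1.0 kcal/mol or less are left uncalled; no structure is optimised anew in the solvent model: the geometries are the gas-phase ones; every barrier below is an electronic energy at B3LYP-D3(BJ)/def2-SVP.

The methyl member comes to a barrier of 7.2 kcal/mol in the gas phase, the hydrogen member to one of 5.8 kcal/mol; the hydrogen member's is the lower by 1.4 kcal/mol.

The methyl member's barrier stands at 9.5 kcal/mol and the hydrogen member's at 7.4 kcal/mol in a conductor-like polarizable continuum model of toluene, a gap of 2.1 kcal/mol with the hydrogen member as the lower.

Set against the gas phase, the conductor-like model of toluene moves the methyl member's barrier by +2.3 kcal/mol and the hydrogen member's by +1.6 kcal/mol; the gap between the two, counted as the hydrogen member's barrier less the methyl member's, changes from -1.4 kcal/mol to -2.1 kcal/mol, by 0.7 kcal/mol.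

Across 522 counted pairs of 364 reactions in this class, by size, the median move is 1.5 kcal/mol for a barrier and 0.3 kcal/mol for a gap, and eight gaps of ten move by 0.6 kcal/mol or less; 284 of the pairs have a gap that is called in the gas phase: in the conductor-like model of toluene the order is kept in 258 of these, turned round in none and too close to call in 26; this pair is one of those counted.

Where a further pair of the class comes in, the gap in the gas phase stands for the gap in the conductor-like model of toluene, give or take 0.6 kcal/mol in eight cases of ten; a barrier by itself moves by 1.5 kcal/mol in the median, at least twice as far as a gap (0.3 kcal/mol); none of these numbers says how accurate the continuum model is.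

Here the gap moves by 0.7 kcal/mol, which is beyond the allowance of 0.6 kcal/mol; the order of the two holds, with the hydrogen member the lower in the gas phase as in the conductor-like model of toluene.

How often such an estimate holds was counted on some computed cases of the class; for further cases it may hold less often.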